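A: Start with what the forecaster had in front of it: the structures, the bonds that change, the level, the medium and the question. It had no number of the calculation, and it worked from this drawing: `FC(F)(F)c1cccc(-c2cc[n:8][c:1]([N:6]=[N+:9]=[N-:7])c2)c1>>FC(F)(F)c1cccc(-c2cc[n:8]3[n:7][n:9][n:6][c:1]3c2)c1`

B: What can be read off that drawing?

A: A pyridine ring bears the azide on C1, right beside the ring nitrogen N8. N6 is the azide nitrogen on C1, N9 the central one and N7 the terminal one. The carbon across the ring from N8 carries an aryl ring with a trifluoromethyl group. On the right, N8 is joined to N7, so N8-N7 is the new bond. No atom leaves, so the two sides are isomers. The product has a new five-membered ring fused to the six-membered one.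

A: As drawn, from left to right, this step is an azide-tetrazole ring closure.

B: What must happen for N7 to reach N8, and what did the forecaster make of it?

A: The forecaster reasoned that the azide would have to swing toward N8 and bend, and that this would cost energy before the new bond paid anything back.

B: And the substituent, so far from the reacting atoms?

A: The forecaster judged that the trifluoromethyl group would pull only slightly on N8, and that the barrier would go up a little. It concluded on a figure for the barrier from those costs.

B: What picture of the transition state came with that figure?

A: The forecaster pictured partial bond formation, with the azide already clearly bent. It thought the trifluoromethyl group would slightly disfavour the product, and that this would keep the transition state from being very early. It reasoned that N8-N7 would stand between a nonbonded separation and its final length. It concluded that the transition state would be central.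

B: Good. Now the height of the climb.

A: Unless something else is named, an energy here is an electronic energy at ωB97M-V/def2-TZVP on geometries from B3LYP-D3(BJ)/def2-SVP in the gas phase, and a barrier is counted from the reactant at its lowest located minimum. For this closure the calculation gives a barrier of 20.2 kcal/mol in electronic energy above the reactant at its lowest located minimum at ωB97M-V/def2-TZVP//B3LYP-D3(BJ)/def2-SVP in the gas phase.

A: The blind forecast of 24.0 kcal/mol for the barrier in electronic energy above the reactant at its lowest located minimum at ωB97M-V/def2-TZVP//B3LYP-D3(BJ)/def2-SVP in the gas phase lies 3.8 kcal/mol over the calculated value.

B: How do the two ends of the path stand to each other?

A: Between them the calculation reports a reaction energy of -3.9 kcal/mol in electronic energy between the separate, relaxed molecules of the two sides at ωB97M-V/def2-TZVP//B3LYP-D3(BJ)/def2-SVP in the gas phase.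

B: What does the path itself look like?

A: The path runs in one stage, and its saddle point has a single imaginary frequency of 276i cm-1.

B: Then the new bond. What are its lengths?

A: The computed path has N8-N7 measuring 1.35 Å at the product end of the path and N8-N7 measuring 1.98 Å at the transition state.

A: The forecast of 1.95 Å for N8-N7 is 0.03 Å shorter than the calculated value and counts as a hit.

B: What about the electrons on the two atoms that join, and the bonds on the list?

A: Bond orders are Wiberg bond orders in the IAO basis and charges are IAO charges, at B3LYP-D3(BJ)/def2-SVP. For the ring nitrogen the computed values are N8 with a charge of -0.32 e at the reactant end of the path and N8 with a charge of -0.18 e at the transition state. For the terminal azide nitrogen they are N7 with a charge of -0.13 e at the reactant end of the path and N7 with a charge of -0.07 e at the transition state.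

B: And the three bonds?

A: The optimised structure has an N8-N7 bond order of 0.45, a C1-N6 bond order of 1.18 and an N9-N7 bond order of 2.09. N8-N7 stands at 37% of its change in bond order.

B: Where on the path does that place the transition state?

A: The blind forecast that the transition state would be central does not hold: the transition state is early.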